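`C[CH:2]=[N+:3]=[N-:8].CC(=O)C1=CC(=O)[CH:5]=[CH:6]C1=O`

The ring of atoms in which the bonds change has five members at the saddle point, C2, N3 and N8 of one molecule and C5 and C6 of the other, and the reaction that closes it is drawn as `C[CH:2]=[N+:3]=[N-:8].CC(=O)C1=CC(=O)[CH:5]=[CH:6]C1=O>>CC(=O)C1=CC(=O)[C@H:5]2[C@@H:2](C)[N:3]=[N:8][C@H:6]2C1=O`. The step drawn here, read from left to right, is a 1,3-dipolar cycloaddition of a diazo compound to an alkene.

The diazo compound `C[CH:2]=[N+:3]=[N-:8]` is diazoethane. Its chain runs from a methyl group to C2, from C2 to N3, and from N3 to the terminal N8. As drawn, C2-N3 and N3-N8 are both double bonds, N3 carries the positive formal charge and N8 the negative one. C2 bears the methyl group and one hydrogen, and N8 bears no substituent.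

The alkene `CC(=O)C1=CC(=O)[CH:5]=[CH:6]C1=O` is a quinone that carries an acetyl group: a six-membered carbon ring with two ring carbonyl groups opposite each other and two carbon-carbon double bonds between them. The double bond that reacts is C5-C6. C5 and C6 each bear one hydrogen, and each is bonded to a ring carbonyl carbon. The remaining ring double bond joins the carbon that bears the acetyl group to a ring carbon that bears a hydrogen. The carbonyl carbon beside C6 is bonded to the acetyl-bearing carbon, whereas the carbonyl carbon beside C5 is bonded to the ring carbon with the hydrogen. The two alkene ends are thus different as drawn.

Two bonds form in this step. C2-C5 joins the carbon end of the diazo unit to C5, and N8-C6 joins the terminal nitrogen to C6. No bond breaks. C2-N3 drops to a single bond, and C5-C6 drops to a single bond. N3-N8 is drawn double on both sides of the arrow, and the formal charges on N3 and N8 are gone in the product `CC(=O)C1=CC(=O)[C@H:5]2[C@@H:2](C)[N:3]=[N:8][C@H:6]2C1=O`. In that product a new ring runs through C2, N3, N8, C6 and C5 and shares C5-C6 with the carbocycle, which keeps its acetyl group, its two carbonyl groups and its remaining double bond. C2, C5 and C6 each now carry four single bonds, and all three are drawn with a defined configuration.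

How far a bond has come means the share that it has made of its change in Wiberg bond order between the path's two ends; energies are electronic, at B3LYP-D3(BJ)/def2-SVP, in the gas phase, counted from the complex of the two partners. The barrier comes to 13.0 kcal/mol, the reaction energy to -15.5 kcal/mol. At the saddle point C2-C5 measures 2.18 Å (bond order 0.38) and N8-C6 measures 2.28 Å (bond order 0.28). 35%: so far, on the mean, the two forming bonds have come at the saddle point; over 657 steps of the class, computed alike, the median is 34%, and the middle eight tenths run from 27% to 39%: this step lies inside that span. Of these steps the half with a reaction energy of -23.3 kcal/mol or under has its saddle points at a median of 32%, the other half at 37%: in this class the bonds have come less far at the saddle points of the more downhill steps; this step is of the less downhill half. Three classes, computed alike and ordered by their median reaction energies, each with that median and, behind it, the median of how far the bonds have come at its saddle points: 222 steps of the kind a diimide reduction of an alkene: -71.4 kcal/mol, 21%; this step's own class, 657 steps: -23.3 kcal/mol, 34%; 210 steps of the kind a Diels-Alder reaction of an azine with an alkene: -7.0 kcal/mol, 42%. For steps much like this one the more reliable ωB97M-V/def2-TZVP puts the reaction energy about 10 kcal/mol lower than B3LYP-D3(BJ)/def2-SVP does, which would make it about -26 kcal/mol for this step. At ωB97M-V/def2-TZVP the median reaction energy for this step's class would be about -31 kcal/mol in place of -23.3 kcal/mol. At ωB97M-V/def2-TZVP the median reaction energy for the Diels-Alder reaction of an azine with an alkene would be about -13 kcal/mol in place of -7.0 kcal/mol.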